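Which groups sit on the reacting atoms of `CC(=O)[N-:6]/[N+:2](C)=[N:1]/C.C/[CH:9]=[CH:8]/CC#N>>CC(=O)[N:6]1[N:2](C)[N:1](C)[C@H:8](CC#N)[C@H:9]1C`? In the nitrogen chain, N6 carries an acetyl group and the formal negative charge, and N1 carries a methyl group. N2, between them, carries a second methyl group and the formal positive charge, and it has a double bond to N1. In the alkene, C8 carries a cyanomethyl group and one hydrogen, C9 carries a methyl group and one hydrogen, and the two carbons share a double bond.

As drawn, from left to right, this step is a 1,3-dipolar cycloaddition of an azimine to an alkene.

Which bonds are new on the product side? Two bonds form: N1-C8 is a new bond, and N6-C9 is a new bond.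

Which bonds are gone? As drawn, none breaks. N1-N2 drops to a single bond, and C8-C9 drops to a single bond.

What is the product? It is one neutral molecule with no formal charges, built on a five-membered ring of three nitrogens and two carbons. The three nitrogens form an unbroken chain in that ring. C8 and C9 are stereocentres in its drawing.

Reaction energies are differences between the separate, relaxed molecules of the two sides; the comparison is of electronic energies in the gas phase; the geometries come from B3LYP-D3(BJ)/def2-SVP and stay the same at both levels.

At B3LYP-D3(BJ)/def2-SVP this step's reaction energy is -48.0 kcal/mol; at B3LYP-D3(BJ)/def2-TZVP it is -37.8 kcal/mol, a shift of +10.2 kcal/mol.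

For this class (232 counted steps), shifts run from +8.5 kcal/mol to +11.5 kcal/mol in eight cases of ten, with a median of +10.0 kcal/mol; this step, one of those counted, lies inside that span.

For a further step of this class, the reaction energy at B3LYP-D3(BJ)/def2-TZVP is estimated as the one at B3LYP-D3(BJ)/def2-SVP plus 10.0 kcal/mol, usually to within 1.5 kcal/mol, that span's farthest reach from its median; that margin is on the change of level alone.

Applied to this step, the rule turns -48.0 kcal/mol into -38.0 kcal/mol (plus 10.0 kcal/mol); the value computed at B3LYP-D3(BJ)/def2-TZVP is -37.8 kcal/mol; 0.2 kcal/mol apart, inside the margin.

How often such an estimate holds was counted on some computed cases of the class; for further cases it may hold less often.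

With the geometries unchanged, a better level, ωB97M-V/def2-TZVP, gives this step a reaction energy of -49.7 kcal/mol.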